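`COC(=O)[C:4]1=[CH:2][CH:6]=[CH:10][CH2:3][S:5](=O)(=O)[CH2:1]1>>COC(=O)[C:4](/[CH:2]=[CH:6]\[CH:10]=[CH2:3])=[CH2:1].O=[S:5]=O`

`CO[C:4]1=[CH:2][CH:6]=[CH:10][CH2:3][S:5](=O)(=O)[CH2:1]1>>CO[C:4](/[CH:2]=[CH:6]\[CH:10]=[CH2:3])=[CH2:1].O=[S:5]=O`

As drawn, from left to right, either reaction is a cheletropic loss of sulfur dioxide from a 2,7-dihydrothiepine 1,1-dioxide to a hexa-1,3,5-triene whose middle double bond is cis along the chain.

The methoxycarbonyl member carries a methyl ester on C4 where the methoxy member carries a methoxy group; every other atom of the two starting materials is the same. Each starting material is a seven-membered ring of six carbons and one sulfur, S5, and S5 holds two oxygens. In the ring, C4 is double-bonded to C2 and C6 is double-bonded to C10, while C1 and C3 are the two methylene carbons on either side of S5. In both members two bonds break, C3-S5 and C1-S5, and the ring opens. The six carbons remain as an open chain. C4-C1, C6-C2 and C3-C10 each rise to a double bond, and C2-C4 and C10-C6 each drop to a single bond. The changed group stands on C4. This carbon keeps the same three neighbours from start to finish: C1, C2 and the group. No bond to C4 breaks or forms, and C1, right next to it, loses its bond to S5. Each member gives sulfur dioxide and a triene with C1 and C3 as its methylene ends and the group still on C4.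

Both members' barriers are counted from the reactant at its lowest located minimum; the barriers are told in electronic energy, in the gas phase; gaps of 1.0 kcal/mol or less are left uncalled; each structure is the one optimised at B3LYP-D3(BJ)/def2-SVP, whatever the level of its energy.

The methoxycarbonyl member comes to a barrier of 19.8 kcal/mol at B3LYP/def2-SVP, the methoxy member to one of 17.0 kcal/mol, a gap of 2.8 kcal/mol with the methoxy member as the lower.

At B3LYP-D3(BJ)/def2-SVP the calculation gives 21.0 kcal/mol for the methoxycarbonyl member and 17.4 kcal/mol for the methoxy member: the methoxy member has the lower one, by 3.6 kcal/mol.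

From B3LYP/def2-SVP to B3LYP-D3(BJ)/def2-SVP the methoxycarbonyl member's barrier moves by +1.2 kcal/mol and the methoxy member's by +0.4 kcal/mol; the methoxy member's barrier less the methoxycarbonyl member's makes a gap of -2.8 kcal/mol before the change and of -3.6 kcal/mol after, a move of 0.8 kcal/mol.

Across 128 counted pairs of 92 reactions in this class, 1.6 kcal/mol is the median size of a barrier's move and 0.2 kcal/mol that of a gap's; eight of ten gaps move by 0.7 kcal/mol or less; the order that is called at B3LYP/def2-SVP, in 60 pairs, stands at B3LYP-D3(BJ)/def2-SVP in 59, is turned round in none and is too close to call in 1; the count holds this pair too.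

Turning to a further pair of the class, the estimate of the gap at B3LYP-D3(BJ)/def2-SVP is the gap at B3LYP/def2-SVP, to within 0.7 kcal/mol in eight cases of ten; a barrier by itself moves by 1.6 kcal/mol in the median, at least twice as far as a gap (0.2 kcal/mol); these numbers leave aside how near either level comes to the truth.

This pair's gap moves by 0.8 kcal/mol, beyond the 0.7 kcal/mol that eight of ten keep; the pair's order holds: the methoxy member has the lower barrier at B3LYP/def2-SVP and at B3LYP-D3(BJ)/def2-SVP.

How often such an estimate holds was counted on some computed cases of the class; for further cases it may hold less often.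

The barriers are better taken from ωB97M-V/def2-TZVP, which on the same geometries gives 37.7 kcal/mol for the methoxycarbonyl member and 34.6 kcal/mol for the methoxy member.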